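`C/[N:4]=[N+:6](\C)[N-:9]C(=O)C(F)(F)F.O=[N+]([O-])[CH:7]=[CH2:1]`

Which bonds have to be made and which broken at N4, N6, N9, C1 and C7 in `C/[N:4]=[N+:6](\C)[N-:9]C(=O)C(F)(F)F.O=[N+]([O-])[CH:7]=[CH2:1]>>C[N:4]1[N:6](C)[N:9](C(=O)C(F)(F)F)[C@H:7]([N+](=O)[O-])[CH2:1]1`? As drawn, from left to right, this step is a 1,3-dipolar cycloaddition of an azimine to an alkene. Two bonds form, N4-C1 and N9-C7. N4-N6 drops to a single bond. C1-C7 drops to a single bond. As drawn, no bond breaks outright: every pair of atoms joined on the left stays joined on the right.

What does the chain of three nitrogens carry? In `C/[N:4]=[N+:6](\C)[N-:9]C(=O)C(F)(F)F`, N4 is one end of the chain. It bears a methyl group and has its double bond to N6. N6, the central nitrogen, holds a formal positive charge and a second methyl group. N9, at the other end, holds the formal negative charge and bears a trifluoroacetyl group, attached through its carbonyl carbon.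

What does the alkene carry? `[CH2:1]=[CH:7][N+](=O)[O-]` is nitroethene, with C1 and C7 joined by the double bond. C1 is a methylene end with two hydrogens. C7 bears one hydrogen and the nitro group, attached through the nitro nitrogen. The nitro group keeps its own formal charges on both sides of the arrow.

Which end of the chain meets which carbon? The methyl-bearing end, N4, joins the methylene end, C1. The acylated end, N9, joins the nitro-bearing carbon, C7.

What is new in `C[N:4]1[CH2:1][C@@H:7]([N+](=O)[O-])[N:9](C(=O)C(F)(F)F)[N:6]1C`? The two new bonds close a saturated five-membered ring of three nitrogens and two carbons. The formal charges of the nitrogen chain are gone, and C7 is now a stereocentre, drawn as one configuration.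

On geometries from B3LYP-D3(BJ)/def2-SVP throughout: electronic energies in the gas phase, with barriers from the separated molecules. This step's numbers are for its exo transition state. +6.8 kcal/mol: by so much this step's barrier moves from B3LYP-D3(BJ)/def2-SVP, 6.3 kcal/mol, to B3LYP-D3(BJ)/def2-TZVP, 13.1 kcal/mol. That move has a median of +6.4 kcal/mol in its class (154 steps computed alike) and runs from +4.5 kcal/mol to +7.8 kcal/mol in eight of ten: this step lies inside that span. For a next step of this class computed alike: add the class's median to the barrier at B3LYP-D3(BJ)/def2-SVP and allow for 1.9 kcal/mol: so near the sum came to the barrier at B3LYP-D3(BJ)/def2-TZVP in eight of ten or more of these steps. Tried on this step: 12.7 kcal/mol expected, 13.1 kcal/mol found at B3LYP-D3(BJ)/def2-TZVP: off by 0.4 kcal/mol, inside the allowance.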